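Look at `CC(C)(C)[C@H:1]([CH:8]=[CH2:2])[O:5][C:7]#[N:3]>>CC(C)(C)/[CH:1]=[CH:8]/[CH2:2][N:3]=[C:7]=[O:5]` and two bonds have to be dealt with: N3-C2 has to be made and O5-C1 has to be broken.

Start with the reactant, `[CH2:2]=[CH:8][C@H:1]([O:5][C:7]#[N:3])C(C)(C)C`. C1 carries the tert-butyl group, one hydrogen, the oxygen O5 and a vinyl group built from C8 and the terminal methylene carbon C2. O5 links C1 to the cyano carbon C7, and C7 holds N3 by a triple bond. This is an allylic cyanate. Now walk along the chain from the nitrogen: N3, C7, O5, C1, C8, C2. That makes six atoms, and the two ends of the chain are the pair that has to bond. Draw the arrows round that chain and every bond on it changes.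

Now the product, `CC(C)(C)/[CH:1]=[CH:8]/[CH2:2][N:3]=[C:7]=[O:5]`. N3 is bonded to C2, and O5 has left C1 and stays on C7 alone. C7-O5 rises to a double bond. N3-C7 is drawn triple in the reactant and double in the product, and the chain now ends in an isocyanate group, attached through nitrogen to the methylene carbon. At the other end of the chain, C1-C8 rises to a double bond and C8-C2 drops to a single bond. The alkene has therefore shifted along the chain, and it is drawn trans, with the tert-butyl group on C1. C1 is a stereocentre as drawn in the reactant and a plain alkene carbon in the product.

The tally is one bond formed, one broken and four changed in order, with no atom gained or lost. All of this happens in one step, and at its saddle point the reacting atoms form a ring of six atoms. How high is that saddle point?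

No structure was relaxed in a solvent: each number there rests on single points at the gas-phase geometries and is set against the gas phase; energies are electronic, at B3LYP-D3(BJ)/def2-SVP, the barrier counted from the minimum at the reactant end of the path; 0.5 kcal/mol or less counts as about the same. For this rearrangement the calculation gives a barrier of 12.9 kcal/mol in the gas phase. Acetonitrile lowers the barrier by 1.8 kcal/mol in the conductor-like model and lowers it by 2.5 kcal/mol in SMD. Toluene lowers the barrier by 0.9 kcal/mol in the conductor-like model and lowers it by 1.5 kcal/mol in SMD. Of the two solvents in the conductor-like model, acetonitrile gives the lower barrier, by 0.9 kcal/mol. By charge is meant the IAO charge. The labelled atoms are C1, C2, N3, O5, C7 and C8 as drawn, the six atoms of the chain, where N3-C2 forms, O5-C1 breaks, and C7-O5, C1-C8, N3-C7 and C8-C2 change their bond order. At the transition state the labelled atoms bear 0.11 e more charge, signs aside, than at the reactant end of the path. In every 100 steps computed alike whose labelled atoms bear over 0.10 e more charge, signs aside, at the transition state, acetonitrile in the conductor-like model lowers the barrier in 73, raises it in 7 and leaves it about the same in 20: this step belongs to the 73 with the lower barrier; in SMD acetonitrile lowers this step's barrier.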